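`N#Cc1ccc([C:7]2([N+:3](=[O:9])[O-:6])CC[CH2:5]2)cc1`

Notes for later, on a nitrocyclobutane. C7 is a ring carbon carrying a nitro group through N3 and a benzene ring with a cyano group para to the point of attachment, and its direct ring neighbour C5 is a methylene carbon carrying H5: `N#Cc1ccc([C:7]2([N+:3](=[O:9])[O-:6])CC[CH2:5]2)cc1>>N#Cc1ccc([C:7]2=[CH:5]CC2)cc1.[N:3](=[O:9])[OH:6]`. As drawn, from left to right, this step is a five-centre loss of nitrous acid from a nitroalkane.

Reading the reactant: C7 has four carbon or nitrogen neighbours and bears no hydrogen. The four-membered carbocycle consists of C7, C5 and two further methylene carbons, which link C5 back round to C7 on the far side. In the nitro group, N3 has a formal plus charge, O9 is drawn with a double bond to N3, and O6 is drawn with a single bond and a formal minus charge. The atoms to trace run H5, C5, C7, N3, O6, with O6 at the end of that chain.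

Now the changes. C7-N3 breaks, which takes the whole nitro group off C7. H5-C5 breaks, and H5-O6 forms, which carries H5 over to O6. C5-C7 rises to a double bond.

New in the products: a cyclobutene whose alkene carbons are C5 and C7, with C5 now bearing one hydrogen and C7 bearing the aryl ring as its sole substituent. Beside it stands a neutral molecule in which O6 bears the former H5, and the formal charges on N3 and O6 are gone.

Counted from the reactant at its lowest located minimum: electronic energies, gas phase, geometries from B3LYP-D3(BJ)/def2-SVP throughout. From M06-2X/def2-TZVP to ωB97M-V/def2-TZVP this step's barrier goes from 48.3 kcal/mol to 47.1 kcal/mol: by -1.2 kcal/mol. Over 94 steps of the class, computed alike, that change has a median of -1.5 kcal/mol; its middle eight tenths run from -1.8 kcal/mol to -1.0 kcal/mol: this step lies inside that span. Take what M06-2X/def2-TZVP gives for the barrier of a next step computed alike, add the class's median, and the result estimates the ωB97M-V/def2-TZVP barrier within an allowance of 0.5 kcal/mol: no fewer than eight of ten counted steps lay within the allowance. Left as they are, this step's two barriers are 1.2 kcal/mol apart; the median puts the sum at 46.8 kcal/mol, a distance of 0.3 kcal/mol: within the allowance. The 94 steps counted do not include this step.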